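`O[C:2](O)=[O:4].O=[C:1]1[NH:3][CH:7]1O`

Six reacting atoms form a ring at the saddle point: C2, O4, H3, N3, C1 and C7, in that order around it. The step is `O[C:2](O)=[O:4].O=[C:1]1[NH:3][CH:7]1O>>O=[C:1]=[N:3][CH:7](O)[C:2](O)(O)[OH:4]`.

What does each molecule bring to that ring? `[O:4]=[C:2](O)O` brings C2 and O4, joined by a double bond. `O=[C:1]1[NH:3][CH:7]1O` brings C1, N3 and C7, which in this molecule make a ring of three atoms, and H3 on N3.

Which bonds change? C2-C7 forms, and so does O4-H3. C7-C1 breaks, and so does N3-H3. N3-C1 rises to a double bond, and C2-O4 drops to a single bond. The product `O=[C:1]=[N:3][CH:7](O)[C:2](O)(O)[OH:4]` is an open chain, with C1 doubly bonded to N3 and to its oxygen, and with three hydroxy groups on C2.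

Where do the structures come from? The saddle point and the minima on both sides were optimised at B3LYP-D3(BJ)/def2-SVP. Every other level here is a single point on those geometries.

How high is the barrier at each level, and how large is the shift from the geometry's own level? For the energies, barriers are counted from the separated molecules; unless something else is named they are given in electronic energy, in the gas phase, at B3LYP-D3(BJ)/def2-SVP.

What does the geometry's own level give? The calculation arrives at a 31.5 kcal/mol barrier in electronic energy above the separated molecules at B3LYP-D3(BJ)/def2-SVP in the gas phase.

What do the other two levels give? Single points on the same structures yield a 36.1 kcal/mol barrier in electronic energy above the separated molecules at B3LYP/def2-SVP//B3LYP-D3(BJ)/def2-SVP in the gas phase. The remaining level, with another functional and another basis set, yields a 40.6 kcal/mol barrier in electronic energy above the separated molecules at ωB97M-V/def2-TZVP//B3LYP-D3(BJ)/def2-SVP in the gas phase.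

What is the shift for each of them, taken in the same order? In electronic energy in the gas phase, the change from B3LYP-D3(BJ)/def2-SVP to B3LYP/def2-SVP//B3LYP-D3(BJ)/def2-SVP raises the barrier, counted from the separated molecules, by 4.6 kcal/mol. For the remaining level, in electronic energy in the gas phase, the change from B3LYP-D3(BJ)/def2-SVP to ωB97M-V/def2-TZVP//B3LYP-D3(BJ)/def2-SVP raises the barrier, counted from the separated molecules, by 9.1 kcal/mol.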